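A: In `C/[N:1]=[CH:3]/[C:9](Br)=[C:4](C)[CH3:8]>>C[NH:1]/[CH:3]=[C:9](/Br)[C:4](C)=[CH2:8]`, which bonds have to be made and which broken?

B: H8-N1 has to form and H8-C8 has to break. The step drawn here, read from left to right, is a [1,5] sigmatropic shift of hydrogen from a methyl group, cis to the imine carbon and facing the lone pair of nitrogen, to the nitrogen of a 1-azadiene, giving a dienamine. In the reactant, N1 carries a methyl group and a double bond to C3. C3 carries one hydrogen and a single bond to C9, and C9 carries bromine and a double bond to C4. C4 bears a methyl group and C8, a methyl carbon with three hydrogens, H8 among them. On the product side, C3-N1 drops to a single bond and C9-C3 rises to a double bond. C4-C9 drops to a single bond and C8-C4 rises to a double bond. The product has N1 bonded to a methyl group, the former H8 and C3, and C8 is a methylene end with two hydrogens.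

All energies are electronic energies in the gas phase; one set of geometries, optimised at B3LYP-D3(BJ)/def2-SVP, serves both levels; each reaction energy is taken between the reactant and the product, each at its lowest located minimum. For this step the calculation gives a reaction energy of 2.6 kcal/mol at M06-2X/def2-TZVP and of 3.5 kcal/mol at ωB97M-V/def2-TZVP; that is a shift of +0.9 kcal/mol. Within the class, over 193 counted steps, the shift has a median of +1.1 kcal/mol, eight of ten from +0.6 kcal/mol to +1.5 kcal/mol; this step, one of those counted, lies inside that span. With a further step of this class in hand, add 1.1 kcal/mol to its reaction energy at M06-2X/def2-TZVP to estimate the one at ωB97M-V/def2-TZVP, allowing 0.5 kcal/mol, as far as that span reaches from the median; the margin is on the shift between the two levels alone, not on how accurate either level is. For this step the rule yields 2.6 kcal/mol plus 1.1 kcal/mol, that is 3.7 kcal/mol, where ωB97M-V/def2-TZVP gives 3.5 kcal/mol; the difference, 0.2 kcal/mol, is inside the margin; the rule aside, 0.9 kcal/mol separates the value at M06-2X/def2-TZVP from the value at ωB97M-V/def2-TZVP.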